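`Fc1cccc([C:1]2=[CH:8][CH:4]=[CH:9][CH2:3][S:5]2)c1>>Fc1cccc([C:1](/[CH:8]=[CH:4]\[CH:9]=[CH2:3])=[S:5])c1`

`COC(=O)[C:1]1=[CH:8][CH:4]=[CH:9][CH2:3][S:5]1>>COC(=O)[C:1](/[CH:8]=[CH:4]\[CH:9]=[CH2:3])=[S:5]`

As drawn, from left to right, either reaction is a six-electron ring opening of a 2H-thiopyran, in which the bond from sulfur to the saturated ring carbon breaks, to an open-chain thiocarbonyl compound with a cis middle double bond.

The single change between the two structures is the group on C1: a 3-fluorophenyl ring in the 3-fluorophenyl member, a methoxycarbonyl group in the methoxycarbonyl member. The 3-fluorophenyl member joins C1 to a carbon of the aryl ring, with fluorine meta to that link; the methoxycarbonyl member joins C1 to the carbonyl carbon of the ester group. Each reactant holds a six-membered ring of five carbons and one sulfur atom. Going round from sulfur, the ring atoms are S5, C1, C8, C4, C9 and C3, and C3 is the methylene carbon. S5-C3 breaks, and the ring opens. C8-C1 and C9-C4 each drop to a single bond. S5-C1, C4-C8 and C3-C9 each rise to a double bond. The changed group sits on C1, which is no end of S5-C3: C1 is next to S5, and it is an end of S5-C1 and of C8-C1. Each product is an open chain: C1 is the thiocarbonyl carbon, doubly bonded to S5 and carrying its member's group, and the chain C8, C4, C9, C3 runs from it to a terminal methylene at C3.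

The geometries come from B3LYP-D3(BJ)/def2-SVP for both kinds of energy, the harmonic frequencies from the same level; the level and the medium stay the same throughout: B3LYP-D3(BJ)/def2-SVP, in the gas phase; for either member a barrier is the height above the reactant at its lowest located minimum; gaps of 1.0 kcal/mol or less are left uncalled; the zero-point-corrected energy is the electronic energy plus the zero-point energy of the harmonic vibrations.

In electronic energy the calculation gives 26.7 kcal/mol for the 3-fluorophenyl member and 28.5 kcal/mol for the methoxycarbonyl member; the 3-fluorophenyl member's is the lower by 1.8 kcal/mol.

In the zero-point-corrected energy one finds a barrier of 25.3 kcal/mol for the 3-fluorophenyl member and of 27.1 kcal/mol for the methoxycarbonyl member; between the two lies a gap of 1.8 kcal/mol, the 3-fluorophenyl member being the lower.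

From electronic energy to the zero-point-corrected energy the 3-fluorophenyl member's barrier moves by -1.4 kcal/mol and the methoxycarbonyl member's by -1.4 kcal/mol; the gap, the methoxycarbonyl member's barrier less the 3-fluorophenyl member's, stays at +1.8 kcal/mol: unchanged to the tenth.

For the 263 pairs counted in this class, which 242 reactions make up, barriers move by 1.3 kcal/mol in the median, gaps by 0.1 kcal/mol, each taken without its sign; in eight of ten pairs the gap moves by 0.2 kcal/mol at most; the order that is called in electronic energy, in 160 pairs, stands in the zero-point-corrected energy in 158, is turned round in none and is too close to call in 2; this pair is among those counted.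

When a further pair of the class is taken up, take the gap in electronic energy as the estimate of the gap in the zero-point-corrected energy, usually to within 0.2 kcal/mol; the barriers themselves move at least twice as far: 1.3 kcal/mol in the median against 0.1 kcal/mol; what is counted is what the change of the kind of energy does to a pair's gap, not the error of the harmonic treatment.

This pair's gap moves by 0.0 kcal/mol, within the allowance of 0.2 kcal/mol; the pair's order holds: the 3-fluorophenyl member has the lower barrier in electronic energy and in the zero-point-corrected energy.

How often such an estimate holds was counted on some computed cases of the class; for further cases it may hold less often.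

Outside that comparison, on the same geometries, the more reliable ωB97M-V/def2-TZVP gives electronic barriers of 33.8 kcal/mol for the 3-fluorophenyl member and 35.8 kcal/mol for the methoxycarbonyl member.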